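A dichlorophenyl ring sits on an imidazole carbon, and the next ring atom along the imidazole, a nitrogen, carries a chlorophenyl ring. Elsewhere on the imidazole stand a methylthio group and a carboxamide whose nitrogen bears a piperidine ring. The structure is as follows: `[c:4]1([Cl:2])[c:8]([cH:3]cc(c1)Cl)-[c:7]1[n:11]c(C(=O)NN2CCCCC2)[c:1](SC)[n:6]1-[c:9]1ccc(Cl)c[cH:5]1`. The moving part is C8-C7, the single bond from phenyl carbon C8 to imidazole carbon C7. No bond forms or breaks: this is the passage of two linked aromatic rings through one plane. Around C8-C7, C4 bears a chlorine, C3 bears a hydrogen, N6 bears an aryl ring and N11 is bare. Both energies and geometries stem from OrbMol v2 (a neural network potential). Going through the plane brings C4 past N11 and C3 past N6. Only this passage was computed, not the one that brings C4 past N6.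

The forecaster weighed the two sides of the bond and found them very unequal, with a bare ring nitrogen on one side and a nitrogen carrying a bulky aryl ring on the other. The route in question looked like the easier of the two planar passages, as the chlorine met the bare nitrogen and the small hydrogen met the aryl group. It still did not look cheap: the forecaster pictured the chlorine's electron cloud repelling the nitrogen lone pair, though less severely than in a contact with a carbon-hydrogen unit, while the hydrogen pressed against the ipso carbon and the face of the aryl ring, which could turn fully upright but could not step aside. Some relief was credited to the outer angles at C7 opening and to regained conjugation between the rings. The starting minimum was judged strongly twisted, beyond an ordinary aryl-imidazole, as the ortho chlorine, the neighbouring aryl ring and offset stacking between the two aryl rings all favoured turning away. The barrier estimate came from adding a charge for each of the two contacts and subtracting that relief.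

The potential approximates ωB97M-V with def2-TZVPD. The calculated path carries the dichlorophenyl ring from one minimum, over the top, into a second minimum drawn exactly like the first. The measure is gas-phase electronic energy, from the starting minimum. The passage carries a barrier of 7.1 kcal/mol. One initial conformer lies behind the barrier. The end minus the start is 0.2 kcal/mol, too little to call one the lower. The guess of 7.5 kcal/mol for the barrier ended up 0.4 kcal/mol too high. Geometry gives the second verdict. The angle between the two ring planes is about 75° at the outset, 0° at the top and about 70° at the finish. On the twist at the start the forecaster named 59°, which is about 16° too narrow. The torsion C4-C8-C7-N6 measures 180° at the top. Two contacts define the top, one on each edge of the turning ring. On the edge where C4 faces N11, the closest contact at the top is Cl2···N11 at 2.87 Å. Where C3 passes N6, H3···C9 closes to 2.24 Å at the top. The remaining figures concern the frame that holds the two rings together. C8-C7 stays at 1.48 Å throughout, and the angle C8-C7-N11 is 126° at the outset, 124° at the top and 126° at the finish. The third ring also joins in: a turn about N6-C9 comes with the motion.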